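The structures as drawn already locate the groups around the reacting atoms. In `CCC(=O)[N-:2][N+:9](C)=[CH2:1]` the methylene carbon C1 is doubly bonded to N9, which carries a methyl group and a formal positive charge. N9 is joined in turn to N2, which holds the formal negative charge and bears the propanoyl group. The second molecule, `Br[C:3]#[CH:8]`, is an alkyne with a bromine atom on C3 and a hydrogen atom on C8. The product `CCC(=O)[N:2]1[N:9](C)[CH2:1][C:3](Br)=[CH:8]1` is a five-membered ring made of N2, N9, C1, C3 and C8. Two new bonds are needed to close it: C1-C3 forms and N2-C8 forms. C1-N9 drops to a single bond, and C3-C8 is drawn as a double bond in the ring, with the bromine atom still on C3. The whole change reads `CCC(=O)[N-:2][N+:9](C)=[CH2:1].Br[C:3]#[CH:8]>>CCC(=O)[N:2]1[N:9](C)[CH2:1][C:3](Br)=[CH:8]1`.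

The saddle point of this step and the minima on both sides of it were optimised at B3LYP-D3(BJ)/def2-SVP in the gas phase. Every other level discussed below is a single point on those same structures. Two questions then stand open for this case. How high is the barrier at the level of the optimisation? And what does the number become when the energies are taken at each of the other two levels?

A convention has to be fixed beforehand: barriers are counted from the separated molecules; unless something else is named they are given in electronic energy, in the gas phase, at B3LYP-D3(BJ)/def2-SVP.

The shifts come ahead of the barriers, taken with the other basis set and then with the other method. For the former, in electronic energy in the gas phase, the change from B3LYP-D3(BJ)/def2-SVP to B3LYP-D3(BJ)/6-31G(d)//B3LYP-D3(BJ)/def2-SVP moves the barrier, counted from the separated molecules, by 0.8 kcal/mol, which counts as about the same. For the latter, in electronic energy in the gas phase, the change from B3LYP-D3(BJ)/def2-SVP to ωB97X-D/def2-TZVP//B3LYP-D3(BJ)/def2-SVP raises the barrier, counted from the separated molecules, by 5.9 kcal/mol.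

What is shown is confined to these three levels and to this one saddle point; which of them is right is left open. As for the barriers themselves, the barrier in electronic energy above the separated molecules in the gas phase, always with the saddle point and the minima on both sides as optimised at B3LYP-D3(BJ)/def2-SVP, comes to 7.0 kcal/mol at B3LYP-D3(BJ)/def2-SVP, 6.1 kcal/mol at B3LYP-D3(BJ)/6-31G(d) and 12.9 kcal/mol at ωB97X-D/def2-TZVP.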